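The forecaster thought of the phenyl group on seeing the two structures. The reaction as drawn is `Cl[C:2]([C@@H:8](c1ccccc1)[CH2:3][CH:7]=[CH2:6])=[CH2:4]>>Cl/[C:2](=[CH:8]\c1ccccc1)[CH2:4][CH2:6][CH:7]=[CH2:3]`. As drawn, from left to right, this step is a Cope rearrangement.

In the reactant C8 is a saturated carbon that bears the phenyl group. It is bonded to C2, which carries the chlorine and a double bond to the methylene C4. Its other carbon neighbour is C3, a methylene joined to C7 of the terminal vinyl group made up of C7 and C6. The step breaks C3-C8, and a new bond closes between C6 and C4. C8-C2 rises to a double bond and C7-C3 rises to a double bond; C6-C7 drops to a single bond and C2-C4 drops to a single bond. In the product C8 bears the phenyl group on its double bond to C2, which keeps the chlorine, and the vinyl end consists of C7 and C3.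

The forecaster reasoned that a double bond conjugated with the phenyl ring would be created and that only unconjugated terminal double bonds would be given up. It reasoned that this gain in conjugation should bring the barrier well below that of the parent diene without substituents. The phenyl group should also help the transition state directly, because the partly broken C3-C8 bond would leave radical-like character on C8 for the ring to delocalize. The chlorine on C2 was thought to contribute little either way. The forecaster pictured a dissociative transition state with the breaking bond already stretched, since the ring would stabilize the separating allyl-like fragment. The forming bond C6-C4 between the two unsubstituted ends was expected to be somewhat shorter and still some way from a full bond. The forecaster concluded that the transition state would be early, since the reaction looked clearly exothermic and the new bond would still be long.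

Here the level is ωB97X-D/def2-TZVP//B3LYP-D3(BJ)/def2-SVP in the gas phase, energies are told in electronic energy with zero-point energy and a barrier is measured from the minimum at the reactant end of the path, save where something else is named. The step as a whole comes with a reaction energy of -2.2 kcal/mol at ωB97X-D/def2-TZVP//B3LYP-D3(BJ)/def2-SVP in the gas phase, in electronic energy with zero-point energy, between the minima at the two ends of the path. How high is the climb to the saddle point? Going from the gas phase to the SMD (solvation model based on density) continuum model of acetonitrile at B3LYP-D3(BJ)/def2-SVP, in electronic energy, moves the barrier, counted from the reactant at its lowest located minimum, by 0.0 kcal/mol: the two values count as about the same. Going from the gas phase to the SMD (solvation model based on density) continuum model of toluene at B3LYP-D3(BJ)/def2-SVP, in electronic energy, moves the barrier, counted from the reactant at its lowest located minimum, by 0.3 kcal/mol: the two values count as about the same. Level after level on the same structures (the saddle point and the minima on both sides, from B3LYP-D3(BJ)/def2-SVP), the barrier in electronic energy with zero-point energy above the minimum at the reactant end of the path in the gas phase reads 28.4 kcal/mol at B3LYP-D3(BJ)/def2-SVP, 29.5 kcal/mol at B3LYP/6-31G(d), 35.3 kcal/mol at ωB97X-D/6-311+G(d,p), 35.3 kcal/mol at ωB97X-D/def2-SVP and 35.4 kcal/mol at ωB97X-D/def2-TZVP. The blind forecast of 29.0 kcal/mol for the barrier in electronic energy with zero-point energy above the minimum at the reactant end of the path at ωB97X-D/def2-TZVP//B3LYP-D3(BJ)/def2-SVP in the gas phase came out 6.4 kcal/mol too low.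

The path has a single stage. At the transition state the reacting atoms form a ring of six atoms, arranged as a chair. For the new bond, the optimised structure has a C6-C4 distance of 2.14 Å at the transition state, and the path ends with a C6-C4 distance of 1.54 Å at the product end of the path. The blind forecast of 2.05 Å for C6-C4 at the transition state came out 0.09 Å too short, which counts as a hit. The bond that breaks starts from a C3-C8 distance of 1.55 Å at the reactant end of the path and stands at a C3-C8 distance of 2.07 Å at the transition state. The forecast of 2.25 Å for C3-C8 came out 0.18 Å too long. C3-C8 at the transition state, 2.07 Å, is shorter than C6-C4, 2.14 Å.

Charges are IAO charges and bond orders are Wiberg bond orders in the IAO basis, at B3LYP-D3(BJ)/def2-SVP. The saddle point carries a bond order of 0.42 for C6-C4 at the transition state and a bond order of 0.48 for C3-C8. The two bonds on their way to double bonds show a bond order of 1.41 for C7-C3 and a bond order of 1.33 for C8-C2. The two bonds on their way to single bonds show a bond order of 1.48 for C6-C7 and a bond order of 1.47 for C2-C4. At the ends of the new bond, the calculation places -0.29 e on C6 at the reactant end of the path and -0.25 e on C6 at the transition state. The partner atom has -0.31 e on C4 at the reactant end of the path and -0.27 e on C4 at the transition state.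

How far along the path does the saddle point sit? C6-C4 has made 43% of its change in bond order, and C3-C8 has made 51% of its change in bond order. The two forming and breaking bonds have made 47% of their change in bond order on average, with a synchronicity of 0.91 at the transition state. The blind forecast that the transition state would be early does not hold: this is a central transition state.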